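`FC(F)(F)[C:7]1=[C:2](c2ccccc2Cl)[C@@H:6]2CC[C@H:5]1[C:8]2=[O:1]`

Do C6-C8 and C5-C8 both have to break in this step, and which bonds are made in their place?

Start from the step as drawn: `FC(F)(F)[C:7]1=[C:2](c2ccccc2Cl)[C@@H:6]2CC[C@H:5]1[C:8]2=[O:1]>>[O+:1]#[C-:8].FC(F)(F)[C:7]1=[CH:5]CC[CH:6]=[C:2]1c1ccccc1Cl`.

As drawn, from left to right, this step is a cheletropic loss of carbon monoxide from a cyclic ketone to a diene.

Yes, C6-C8 and C5-C8 both break, and C8 leaves the ring system together with O1. No pair of atoms that stands apart on the left is joined on the right, and the new bonding lies in bonds that are already there. C6-C2 rises to a double bond. C7-C5 also rises to a double bond. C2-C7 drops to a single bond, and C8-O1 rises to a triple bond.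

Now the molecules themselves. The left side holds a single molecule, a bridged bicyclic ketone. C8 is its carbonyl carbon, and it forms a one-atom bridge between C5 and C6. Two other bridges join that same pair of atoms. One is a chain of two methylene groups. The other consists of C7, bonded to C5, and C2, bonded to C6. C7 carries the trifluoromethyl group. C2 carries a phenyl ring with a chlorine ortho to the point of attachment. C5 and C6 each carry one hydrogen.

The right side holds two molecules. One is carbon monoxide, drawn with a formal negative charge on C8 and a formal positive charge on O1. The other is the diene, a carbocycle with six ring atoms.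

Each reaction energy is taken between the separate, relaxed molecules of the two sides; one set of geometries, optimised at B3LYP-D3(BJ)/def2-SVP, serves both levels; all energies are electronic energies in the gas phase.

This step's reaction energy reads 5.5 kcal/mol at M06-2X/def2-TZVP and 7.9 kcal/mol at ωB97M-V/def2-TZVP, a shift of +2.4 kcal/mol.

For this class (454 counted steps), shifts run from +1.0 kcal/mol to +2.6 kcal/mol in eight cases of ten, with a median of +1.8 kcal/mol; among those counted, this step lies inside that span.

Given a further step of the class, the estimate of the reaction energy at ωB97M-V/def2-TZVP is the value at M06-2X/def2-TZVP plus 1.8 kcal/mol, allowing 0.8 kcal/mol, that span's farthest reach from its median; the margin tells how well the one level can stand in for the other in this class, not how accurate either is.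

Worked on this step, 5.5 kcal/mol plus 1.8 kcal/mol makes 7.3 kcal/mol, against 7.9 kcal/mol at ωB97M-V/def2-TZVP; the difference, 0.6 kcal/mol, is inside the margin.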